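Start with the drawing: `O=C(C(F)(F)F)/[CH:1]=[S+:8]/[O-:4].C[C:9]#[C:2]Br>>C[C:9]1=[C:2](Br)[O:4][S:8][C@@H:1]1C(=O)C(F)(F)F`. C1 carries one hydrogen and a carbonyl group, and the carbon of that carbonyl group bears a trifluoromethyl group. C1 is doubly bonded to S8. S8 holds a formal plus charge, and O4, bonded to S8, holds a formal minus charge. The other molecule is the alkyne: C9 bears a methyl group and C2 bears bromine.

The step drawn here, read from left to right, is a 1,3-dipolar cycloaddition of a sulfine (a thiocarbonyl oxide) to an alkyne. This sulfine has two forms, and this step starts from the one with the larger group on carbon across from the oxygen; its barrier and reaction energy count from that form alone.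

Two bonds form, C1-C9 and O4-C2. C1-S8 drops to a single bond. C9-C2 is drawn triple on the left and double on the right. The product ring has five atoms.

I have three questions. How high is the climb to the saddle point? From which point do I count it? How far does the number move when the level of theory changes?

I fix the convention now: the setting, unless another is named: electronic energy, ωB97M-V/def2-TZVP//B3LYP-D3(BJ)/def2-SVP, the gas phase, with a barrier measured from the separated molecules. The calculation finds a 24.4 kcal/mol barrier at ωB97M-V/def2-TZVP//B3LYP-D3(BJ)/def2-SVP in the gas phase, in electronic energy, above the separated molecules.

That is one zero. The two partners also form a complex at the reactant end of the path, and that minimum is a zero of its own. Counted from the complex, I get a 27.6 kcal/mol barrier at ωB97M-V/def2-TZVP//B3LYP-D3(BJ)/def2-SVP in the gas phase, in electronic energy, above the complex of the two partners.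

How far apart do the two zeros lie at the level of the geometries? I check that on its own. Counted from the complex of the two partners the barrier in electronic energy at B3LYP-D3(BJ)/def2-SVP in the gas phase is 6.1 kcal/mol higher than counted from the separated molecules. Keep basis-set superposition in mind: with a double-zeta basis, partners that sit close use each other's basis functions, so the complex and the saddle point both come out a few kcal/mol too low relative to the separated molecules.

Now I turn to the level of theory and line up what each gives. With the saddle point and the minima on both sides kept as optimised at B3LYP-D3(BJ)/def2-SVP, the barrier in electronic energy above the separated molecules in the gas phase comes to 12.9 kcal/mol at B3LYP-D3(BJ)/def2-SVP, 20.3 kcal/mol at B3LYP-D3(BJ)/def2-TZVP, 24.6 kcal/mol at M06-2X/def2-TZVP, 20.1 kcal/mol at ωB97X-D/def2-SVP and 24.4 kcal/mol at ωB97M-V/def2-TZVP.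

I take each shift against the level of the geometries, one at a time. From B3LYP-D3(BJ)/def2-SVP to B3LYP-D3(BJ)/def2-TZVP//B3LYP-D3(BJ)/def2-SVP the barrier, counted from the separated molecules, rises by 7.4 kcal/mol; both barriers are in electronic energy in the gas phase. I go on to the second comparison: from B3LYP-D3(BJ)/def2-SVP to ωB97X-D/def2-SVP//B3LYP-D3(BJ)/def2-SVP the barrier, counted from the separated molecules, rises by 7.2 kcal/mol; both barriers are in electronic energy in the gas phase. The third comparison is this one: from B3LYP-D3(BJ)/def2-SVP to M06-2X/def2-TZVP//B3LYP-D3(BJ)/def2-SVP the barrier, counted from the separated molecules, rises by 11.7 kcal/mol; both barriers are in electronic energy in the gas phase.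

One question stays: where does the step lead? The step comes to a reaction energy of -57.3 kcal/mol at B3LYP-D3(BJ)/def2-SVP in the gas phase, in electronic energy, between the minima at the two ends of the path. The calculation also has a reaction energy of -50.6 kcal/mol at ωB97M-V/def2-TZVP//B3LYP-D3(BJ)/def2-SVP in the gas phase, in electronic energy, between the minima at the two ends of the path.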